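In the reactant `[C-:4]#[N+:1][c:2]1cccc(-c2ccc(Br)cc2)c1`, the ring carbon C2 carries an isocyanide group, attached through its nitrogen N1, with the carbon C4 as the terminal atom of that group. Each ring neighbour of C2 is a carbon bearing hydrogen. The reaction as drawn is `Brc1ccc(-c2ccc[c:2]([N+:1]#[C-:4])c2)cc1>>Brc1ccc(-c2ccc[c:2]([C:4]#[N:1])c2)cc1`. The step drawn here, read from left to right, is a rearrangement of an isocyanide to a nitrile.

The molecule is built from two benzene rings joined by one carbon-carbon single bond. On the ring that holds C2, this link stands meta to C2, with one hydrogen-bearing ring carbon between the two positions. The other ring has a bromine atom para to the link. Neither the bromine nor the link is attached at a reacting atom. Three atoms carry the labels of the step: the ring carbon C2, the nitrogen N1 and the carbon C4. In the reactant, N1 is bonded to C2 and joined to C4 by a triple bond. As drawn, N1 has a formal positive charge and C4 a formal negative charge, and C4 bears no atom other than N1. Two bonds change in this step. C2-N1 breaks. C2-C4 forms. A triple bond joins N1 and C4 on both sides of the arrow. Both sides hold the same atoms, so the two structures are isomers, and the bromine, the ring link and the ring hydrogens keep their positions. In the product `[N:1]#[C:4][c:2]1cccc(-c2ccc(Br)cc2)c1`, the new bond ties C2 to C4: C4 now bears C2 and N1, N1 is the terminal atom of a cyano group, and neither atom carries a formal charge.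

Geometries from B3LYP-D3(BJ)/def2-SVP; on them electronic energies in the gas phase, barriers from the reactant at its lowest located minimum. 41.9 kcal/mol at B3LYP/def2-SVP, 42.2 kcal/mol at B3LYP-D3(BJ)/def2-SVP: this step's barrier moves by +0.3 kcal/mol between the two. The class's own record, 192 steps computed alike: a median move of +0.2 kcal/mol, eight of ten from -0.1 kcal/mol to +0.4 kcal/mol: this step lies inside that span. A small median move, +0.2 kcal/mol: on a next step of this class computed alike allow for 0.3 kcal/mol around the barrier at B3LYP/def2-SVP with the median added: so near the sum came to the barrier at B3LYP-D3(BJ)/def2-SVP in eight of ten or more of these steps. Tried on this step: 42.1 kcal/mol expected, 42.2 kcal/mol found at B3LYP-D3(BJ)/def2-SVP: off by 0.1 kcal/mol, inside the allowance.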